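The step on the board is `C1CCC(/[CH:2]=[CH:9]\[O:3][CH2:5][CH:6]=[CH2:8])C1>>C1CCC([C@H:2]([CH2:8][CH:6]=[CH2:5])[CH:9]=[O:3])C1`. Start with the left-hand side and read the groups. C2 carries a cyclopentyl group, a ring of five carbons, plus one hydrogen, and it is double-bonded to C9. C9 carries one hydrogen and the ether oxygen O3, and the cyclopentyl group and O3 stand cis across that double bond. On the other side of O3 comes an allyl group: the methylene C5, then C6 with its one hydrogen, then the terminal methylene C8, with a double bond between C6 and C8. So the starting material is an allyl vinyl ether with a cyclopentyl group on the vinyl end, the substrate of a Claisen rearrangement.

Count along the chain: C2, C9, O3, C5, C6, C8. That makes six atoms, with a double bond at each end and the single bond O3-C5 in the middle. The two end carbons, C2 and C8, are the ones that meet. C2-C8 forms and O3-C5 breaks. C9-O3 rises to a double bond, and C5-C6 rises to a double bond as well. C2-C9 and C6-C8 drop to single bonds. No atom is added or lost, and the product `C=CC[C@H](C=O)C1CCCC1` is an isomer of the ether.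

Look at what C2 holds in that product: one hydrogen, the cyclopentyl group, the aldehyde group made of C9 and O3, and an allyl group attached through C8. That allyl group has been turned end for end: C8 is now the methylene on C2, and C5 is now the terminal methylene. The cyclopentyl ring stays as it is throughout, still attached to C2. With four different groups, C2 is a stereocentre, and the product is drawn as one configuration. At the saddle point the reacting atoms form a ring of six atoms, and its shape is a boat.

How high is the pass from this ether to the aldehyde? No structure was relaxed in a solvent: each number there rests on single points at the gas-phase geometries and is set against the gas phase; energies are electronic, at B3LYP-D3(BJ)/def2-SVP, the barrier counted from the minimum at the reactant end of the path; 0.5 kcal/mol or less counts as about the same. The calculation gives this rearrangement a barrier of 30.2 kcal/mol in the gas phase. In acetonitrile the conductor-like model lowers the barrier by 1.2 kcal/mol and SMD lowers it by 0.6 kcal/mol. In toluene the conductor-like model lowers the barrier by 0.6 kcal/mol and SMD lowers it by 0.2 kcal/mol: the second counts as about the same as in the gas phase. In the conductor-like model the barrier comes out 0.6 kcal/mol lower in acetonitrile than in toluene. Charges are IAO charges. The labelled atoms are C2, C9, O3, C5, C6 and C8 as drawn: C2-C8 forms, O3-C5 breaks, C9-O3 and C5-C6 rise to double bonds, and C2-C9 and C6-C8 drop to single bonds. The labelled atoms bear 0.22 e more charge, whatever its sign, at the transition state than at the reactant end of the path. In every 100 steps computed alike whose labelled atoms bear over 0.10 e more charge, signs aside, at the transition state, acetonitrile in the conductor-like model lowers the barrier in 64, raises it in 15 and leaves it about the same in 21: this step belongs to the 64 with the lower barrier; in SMD acetonitrile lowers this step's barrier.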